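Note to self, starting with what sits at the reacting atoms: `[H]/N=C/[N+:4](N)([O-:5])[CH:9]=C>>[H]/N=C/[N:4](N)[O:5][CH:9]=C` has O5 and C9 both on N4, the atom that carries the positive formal charge.

The class of this step gathers steps that start from one molecule, drawn from a public data set and recomputed alike, in each of which, as here, a carbon-oxygen bond forms and a carbon-nitrogen bond breaks. The sorting looks at the changing bonds and at which of them share an atom, at nothing beyond in the molecule; the members hold up to 10 non-hydrogen atoms.

The reactant is a single open-chain molecule with no ring. N4 holds four neighbours: the oxygen O5 with its negative formal charge, an amino group, an iminomethyl group, whose carbon is double-bonded to a nitrogen carrying a hydrogen, and C9. C9 is the inner carbon of a vinyl group: it bears one hydrogen and is double-bonded to a terminal methylene carbon. O5 has N4 as its sole neighbour. C9 and O5 are unbonded as drawn, linked through N4. The formal charges on N4 and O5 cancel, so the molecule is neutral overall. Two bonds change, and they share C9: C9-O5 forms and N4-C9 breaks. What is new in the product is the C9-O5 bond: O5 now bears N4 and the vinyl group, N4 has three neighbours, and neither N4 nor O5 carries a formal charge.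

The geometries come from B3LYP-D3(BJ)/def2-SVP; the barriers, electronic energies in the gas phase, count from the minimum at the reactant end of the path. The barrier of this step: 31.7 kcal/mol at B3LYP/def2-SVP; 32.4 kcal/mol at B3LYP-D3(BJ)/def2-SVP; the move, +0.7 kcal/mol. For that change the class's median is +0.8 kcal/mol over 145 steps computed alike; eight of ten lie between +0.2 kcal/mol and +1.2 kcal/mol; this step lies inside that span. For a next step of this class computed alike: add the class's median to the barrier at B3LYP/def2-SVP and allow for 0.6 kcal/mol: in eight of ten or more of these steps the sum lay that near the barrier at B3LYP-D3(BJ)/def2-SVP. With nothing added this step's barriers at B3LYP/def2-SVP and at B3LYP-D3(BJ)/def2-SVP lie 0.7 kcal/mol apart; the sum with the median, 32.5 kcal/mol, is 0.1 kcal/mol off, within the allowance. This step is one of the 145 steps counted.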